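Question: what does "the barrier" of the step below mean, and which numbers can stand for it?

The drawing comes first: `CC(C)[c:3]1[c:6]([O:10][CH2:9][CH:8]=[CH2:7])cc[cH:1][cH:11]1>>CC(C)[C@@:3]1([CH2:7][CH:8]=[CH2:9])[C:6](=[O:10])C=C[CH:1]=[CH:11]1`. In the reactant, C3 of the six-membered ring carries an isopropyl group. Its ring neighbour C6 carries O10, and O10 carries an allyl chain running from C9 through C8 to C7. In the product, C3 holds both the isopropyl group and the allyl chain, now attached through C7, and C6 is a carbonyl carbon. C3-C7 forms and O10-C9 breaks. C6-O10 and C8-C9 rise to double bonds, and C3-C6 and C7-C8 drop to single bonds.

The step drawn here, read from left to right, is a Claisen-type [3,3]-sigmatropic rearrangement of an allyl vinyl or allyl aryl ether, sulfide or amine.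

The transition state has the boat shape. How high does it stand above the reactant? Does that number move from one kind of energy to the next? From which minimum is it counted?

Unless something else is named, an energy here is an electronic energy at ωB97M-V/def2-TZVP on geometries from B3LYP-D3(BJ)/def2-SVP in the gas phase and a barrier is counted from the reactant at its lowest located minimum. On that convention the step has a 45.0 kcal/mol barrier at ωB97M-V/def2-TZVP//B3LYP-D3(BJ)/def2-SVP in the gas phase, in electronic energy, above the reactant at its lowest located minimum.

Zero-point energy is the vibrational energy that a molecule keeps even in its lowest vibrational state. With this term included, the step has a 43.1 kcal/mol barrier at ωB97M-V/def2-TZVP//B3LYP-D3(BJ)/def2-SVP in the gas phase, in electronic energy with zero-point energy, above the reactant at its lowest located minimum. Enthalpy comes next, with a 42.8 kcal/mol barrier at ωB97M-V/def2-TZVP//B3LYP-D3(BJ)/def2-SVP in the gas phase, in enthalpy, above the reactant at its lowest located minimum. Free energy brings a 44.3 kcal/mol barrier at ωB97M-V/def2-TZVP//B3LYP-D3(BJ)/def2-SVP in the gas phase, in free energy (harmonic, 1 atm), above the reactant at its lowest located minimum. At B3LYP-D3(BJ)/def2-SVP in the gas phase, free energy (harmonic, 1 atm) in place of electronic energy moves the barrier, counted from the reactant at its lowest located minimum, by 0.7 kcal/mol: the two values count as about the same. The treatment of the low modes gives a 43.7 kcal/mol barrier at ωB97M-V/def2-TZVP//B3LYP-D3(BJ)/def2-SVP in the gas phase, in free energy (low modes after Grimme, 1 atm), above the reactant at its lowest located minimum. The standard state is the remaining choice, and the calculation has a 44.3 kcal/mol barrier at ωB97M-V/def2-TZVP//B3LYP-D3(BJ)/def2-SVP in the gas phase, in free energy (harmonic, 1 M), above the reactant at its lowest located minimum beside a 43.7 kcal/mol barrier at ωB97M-V/def2-TZVP//B3LYP-D3(BJ)/def2-SVP in the gas phase, in free energy (low modes after Grimme, 1 M), above the reactant at its lowest located minimum.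

Now the starting point of the count. The step has one reacting molecule, and each barrier so far starts from its lowest minimum. The minimum at the reactant end of the path is a starting point of its own, and from there the step has a 42.9 kcal/mol barrier at ωB97M-V/def2-TZVP//B3LYP-D3(BJ)/def2-SVP in the gas phase, in electronic energy, above the minimum at the reactant end of the path.

Where does the step lead? The step has an 8.2 kcal/mol reaction energy at ωB97M-V/def2-TZVP//B3LYP-D3(BJ)/def2-SVP in the gas phase, in electronic energy, between the minima at the two ends of the path. The path also has a 9.7 kcal/mol reaction energy at B3LYP-D3(BJ)/def2-SVP in the gas phase, in electronic energy, between the minima at the two ends of the path.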